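Let us build today's case up from the drawing, so keep your pencil ready. The first structure is `[H]/N=N/CC(C)(N)C(C)C`, and with labels on the atoms that matter it is written `[H]/[N:1]=[N:9]/[CH2:10][C:6](C)([NH2:2])[CH:4](C)C`. What do you see in it? An open chain, with no ring anywhere. At one tip sits N1, which bears a hydrogen and is double-bonded to N9. N9 is single-bonded to the methylene carbon C10, and C10 to C6. C6 has four heavy neighbours: C10, a methyl group, the amino nitrogen N2 and C4. N2 bears two hydrogens, one of them named H2. C4 bears two methyl groups and the hydrogen H4.

Labels run through the whole chain; which of several like atoms carries a label into the next step is our convention and no finding. From the first structure to the last, by the labels: N1-H4, C4-C10 and H2-N9 are there at the end and were not at the start; C4-H4, C6-C10 and N2-H2 were there at the start and are not at the end.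

That leaves you with questions. In which of the two steps does each of these changes fall? What stands on the side in the middle? How high is each barrier, and how far has each bond come at its saddle point?

Take the first step. In step 1 N1-H4 forms and C4-H4 and C6-C10 break. Trace the atoms involved: N1, N9, C10, C6, C4, H4, and round to N1. At the saddle point the reacting atoms form a ring of six atoms. What does the product side look like? C6-C10 breaks, and that bond was the only tie between the two parts of the chain. The product side is two molecules, `CC(C)=C(C)N` and `C=NN`. The enamine `C[C:4](C)=[C:6](C)[NH2:2]` keeps C6 with its methyl group and its amino group, and C4 with its two methyl groups. The hydrazone `[NH2:1][N:9]=[CH2:10]` has N1, now with two hydrogens, the former H4 among them, then N9 and the methylene C10. Set the two drawings side by side for the bonds that stay. C6-C4 rises to a double bond, C10-N9 rises to a double bond, and N1-N9 drops to a single bond.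

Now you need energies, and with them their conventions. A barrier counts from the side before its step, each molecule optimised on its own; all energies are electronic energies, without zero-point or thermal corrections, at B3LYP-D3/TZVP in the gas phase. The energies are the RGD1 data set's own, at B3LYP-D3/TZVP; the set tied each saddle point to its reaction by a trained classifier and reports no path followed from any of them at a DFT level; bond orders and charges are ours, at B3LYP-D3(BJ)/def2-SVP on its geometries.

How high is the saddle point of this fragmentation? The calculation finds a barrier of 38.2 kcal/mol for step 1. The two molecules come with a reaction energy of 12.1 kcal/mol for step 1. For the way back you read a reverse barrier of 26.1 kcal/mol for step 1.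

Now look at the saddle point itself. On what the next words mean: charges are IAO charges and bond orders are Wiberg bond orders in the IAO basis, at B3LYP-D3(BJ)/def2-SVP on the data set's geometries. The distances there are 1.49 Å for N1-H4 and 1.23 Å for C4-H4 and 2.51 Å for C6-C10 at the saddle point of step 1. How much bonding does each of the three show? The optimised structure has an N1-H4 bond order of 0.32, a C4-H4 bond order of 0.58 and a C6-C10 bond order of 0.23. And the bonds that change their order in the drawings? There you find a C6-C4 bond order of 1.20, a C10-N9 bond order of 1.59 and an N1-N9 bond order of 1.37.

On to the second step, which has the two molecules `C[C:4](C)=[C:6](C)[NH2:2]` and `[CH2:10]=[N:9][NH2:1]` as its reactant side. In step 2 C4-C10 and H2-N9 form and N2-H2 breaks. Who meets whom? C4 is the alkene carbon with two methyl groups, and C10 is the methylene carbon of the hydrazone. H2 sits on the amino nitrogen N2 in the reactant, and N9 is the nitrogen double-bonded to C10. At the saddle point the reacting atoms C4, C10, N9, H2, N2 and C6 form a ring of six atoms. The product side is one molecule, `[H]/N=C(\C)C(C)(C)CNN`, with labels `[H]/[N:2]=[C:6](\C)[C:4](C)(C)[CH2:10][NH:9][NH2:1]`. Read it off. C4 has four carbon neighbours: two methyl groups, C6 and C10. C10 is a methylene between C4 and N9. N9 bears the former H2 and is single-bonded to N1, which bears two hydrogens. N2 is left with one hydrogen. Among the bonds that stay, C6-C4 drops to a single bond, C6-N2 rises to a double bond, and C10-N9 drops to a single bond. No ring is drawn in this molecule.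

What does this addition cost? Its saddle point comes with a barrier of 22.3 kcal/mol for step 2. The step has a reaction energy of -13.5 kcal/mol for step 2. Undoing it has a reverse barrier of 35.8 kcal/mol for step 2. And the geometry? The distances are 1.90 Å for C4-C10 and 1.48 Å for H2-N9 and 1.15 Å for N2-H2 at the saddle point of step 2. In the computed structure you meet a C4-C10 bond order of 0.57, an H2-N9 bond order of 0.29 and an N2-H2 bond order of 0.61. Beside them stand a C6-C4 bond order of 1.23, a C6-N2 bond order of 1.44 and a C10-N9 bond order of 1.36.

You have reached the last side, and only now may the two steps be laid end to end. We have joined these steps, which the data set holds as separate entries: one entry's product side is the next entry's reactant side, and its energies in the two entries agree within 0.05 kcal/mol. The numbers do not say that a molecule would take this road.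

How is a height on this chain made? The products of step 1 lie 12.1 kcal/mol above the starting molecule; step 2's barrier is 22.3 kcal/mol; so its saddle point lies 34.4 kcal/mol above the starting molecule. Which point stands above all others? The highest point of this chain is the saddle point of step 1, 38.2 kcal/mol above the starting molecule. And the closing level? This chain ends 1.4 kcal/mol below the starting molecule. What of the two steps side by side? Step 1 has the largest barrier, 38.2 kcal/mol, which is also the largest rise to any later saddle point: judged by electronic energy, it is the slowest step of this chain.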